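`Br[C:4]#[N+:9][O-:3].CC[C:1](C(=O)OC)=[CH2:8]`

Five atoms make up the ring in which the bonds change: C4, N9 and O3 from one molecule, C1 and C8 from the other. One of the two molecules is bromonitrile oxide, `Br[C:4]#[N+:9][O-:3]`, an unbranched chain of bromine, C4, N9 and O3. In it C4 and N9 share a triple bond, N9 carries a formal positive charge and O3 a formal negative one. The other molecule is an alkene, `CC[C:1](C(=O)OC)=[CH2:8]`, whose double bond joins C1 to C8. C8 is a methylene end with two hydrogens. C1 is the substituted carbon: it bears an ethyl group and a methyl ester, the ester attached through its carbonyl carbon.

Two bonds form between these molecules: C4-C1 joins the carbon end of the chain to the substituted alkene carbon, and O3-C8 joins the oxygen end of the chain to the methylene end. Within the alkene, C1-C8 drops to a single bond. Within the chain, C4-N9 drops to a double bond.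

The product, `CC[C@:1]1(C(=O)OC)[C:4](Br)=[N:9][O:3][CH2:8]1`, is a neutral five-membered ring with one oxygen and one nitrogen, and these two ring atoms are directly bonded to each other. Going round the ring, C1 is bonded to C4, C4 to N9, N9 to O3, O3 to C8, and C8 back to C1. The bromine stays on C4, which is now the carbon of the ring's one double bond. C8 remains a methylene group, now placed between O3 and C1. The ethyl group and the methyl ester both stay on C1, which has become a ring carbon with four different groups around it and is drawn as one configuration.

For this reaction's class there is a card, counted over 48 reactions that we computed ourselves; as drawn, each is a 1,3-dipolar cycloaddition of a nitrile oxide to an alkene, and each has a path that joins its two ends; all of them are computed here along the path that bonds the substituted carbon of the alkene to the carbon end of the dipole, pair a nitrile oxide with a 1,1-disubstituted alkene, and vary in the group on the nitrile oxide's carbon and in the group on the acrylate carbon that bears the ester. The level is ωB97M-V/def2-TZVP//B3LYP-D3(BJ)/def2-SVP in the gas phase, the energies are electronic, and a barrier counts from the separated molecules. On the card the middle eight tenths of the barriers run from 9.2 kcal/mol to 14.7 kcal/mol, around a median of 11.9 kcal/mol. How far such an estimate carries, the members show: left out in turn and given the median of the others, they are missed by 1.8 kcal/mol on the mean; for 58% of them the estimate lies within two kcal/mol. This reaction's own estimate, made without it, is 11.9 kcal/mol. The barrier from the calculation itself is 9.8 kcal/mol. That lies inside the span of the card's middle eight tenths. The estimate came out 2.1 kcal/mol too high, a miss about as large as the card's mean error of 1.8 kcal/mol. At the saddle point, C4-C1 measures 2.20 Å to 2.29 Å in eight of ten of the card's reactions, 2.24 Å by the card's estimate and 2.31 Å in the calculation; O3-C8 measures 2.11 Å to 2.25 Å in eight of ten of the card's reactions, 2.20 Å by the card's estimate and 2.25 Å in the calculation. By how far its bonds have changed, this is an early transition state.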